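In `[CH3:8][OH:4].N#Cc1cccc([N:1]=[CH2:9])c1>>[CH2:8]=[O:4].N#Cc1cccc([NH:1][CH3:9])c1`, which bonds have to be made and broken? H8-C9 and H4-N1 have to be made; H8-C8 and O4-H4 have to be broken. The step drawn here, read from left to right, is an uncatalysed transfer of two hydrogens from an alcohol to an imine. What are the two molecules on the left? The alcohol is methanol, `[CH3:8][OH:4]`: O4 bears H4, and C8 bears H8 and two further hydrogens. The imine is `[CH2:9]=[N:1]c1cccc(C#N)c1`: C9 is a methylene end with two hydrogens, doubly bonded to N1, and N1 is joined to a benzene ring that carries a cyano group meta to it. Where does each hydrogen go? H4 passes from oxygen to nitrogen, and H8 passes from one carbon to the other. C8-O4 rises to a double bond, and C9-N1 drops to a single bond. What do you have on the right? The products are formaldehyde, `[CH2:8]=[O:4]`, and the secondary amine `[CH3:9][NH:1]c1cccc(C#N)c1`, in which N1 bears the former H4 and C9 is a methyl group bearing the former H8. Both barriers are electronic energies in the gas phase, counted from the separated molecules, on geometries from B3LYP-D3(BJ)/def2-SVP. The barrier of this step: 28.5 kcal/mol at M06-2X/def2-TZVP; 28.8 kcal/mol at ωB97M-V/def2-TZVP; the move, +0.3 kcal/mol. Eight of ten of the 92 steps of its class computed alike show a move between -0.6 kcal/mol and +0.2 kcal/mol, with a median of -0.2 kcal/mol: this step lies over the upper end of that span. The class's median move is small, -0.2 kcal/mol, so it is the allowance that counts; take the barrier at M06-2X/def2-TZVP of a next step computed alike and add the median of its class; the barrier at ωB97M-V/def2-TZVP should lie within 0.4 kcal/mol of that: eight of ten or more of the counted steps lay inside. With nothing added this step's barriers at M06-2X/def2-TZVP and at ωB97M-V/def2-TZVP lie 0.3 kcal/mol apart; once the median is added the distance is 0.5 kcal/mol (the sum: 28.3 kcal/mol): outside the allowance; on this step the median added makes the miss larger, not smaller. This step is itself among the 92 steps counted.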